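Start at the reactant end of the path, with the two partners as drawn, and take nothing on trust. The reaction is `[CH:9]#[N+:6][S-:8].C[C:4](C)=[CH:3]C=O>>C[C:4]1(C)[S:8][N:6]=[CH:9][C@H:3]1C=O`. The step drawn here, read from left to right, is a 1,3-dipolar cycloaddition of a nitrile sulfide to an alkene.

Check the atoms one by one. In `[CH:9]#[N+:6][S-:8]` the carbon C9 carries one hydrogen and is joined by a triple bond to N6, which carries the formal positive charge. N6 is joined in turn to S8, which carries the formal negative charge. In `C[C:4](C)=[CH:3]C=O` the double bond runs between C3 and C4. C4 bears two methyl groups, and C3 bears one hydrogen and the carbonyl group.

What does the drawing demand? Two bonds form: C9-C3 and S8-C4. So C9, N6 and S8 end up in one ring with C3 and C4. The product `C[C:4]1(C)[S:8][N:6]=[CH:9][C@H:3]1C=O` holds a five-membered ring. C3-C4 drops to a single bond. C9-N6 stands as a triple bond on the left of the arrow and as a double bond on the right. C4 keeps both methyl groups and now carries S8, and C3 keeps the carbonyl group.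

A sceptic asks three things of this. How high is the saddle point between the two ends of the path, where on the path does it lie, and what distances do the reacting atoms show on either side of it? Those answers lie in the calculation. Two conventions come with it. Barriers are counted from the complex of the two partners; unless something else is named they are given in electronic energy, in the gas phase, at B3LYP-D3(BJ)/def2-SVP. Also, by bond order is meant the Wiberg bond order in the IAO basis.

Look at the pair C9 and C3 and the pair S8 and C4. How far apart do they stand on the way up? 24% into the stretch of the path in which the bonds change, the electronic energy at B3LYP-D3(BJ)/def2-SVP in the gas phase stands at 12.9 kcal/mol above the complex of the two partners; C9-C3 is 2.33 Å long (bond order 0.18), S8-C4 is 2.82 Å long (0.19).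

Where, then, is the saddle point? The transition state lies at 32% of the stretch of the path in which the bonds change. Is that early or late? Judged by how far the bond changes have come, the transition state is early. And how high is it? In the calculation the climb is a 13.7 kcal/mol barrier in electronic energy above the complex of the two partners at B3LYP-D3(BJ)/def2-SVP in the gas phase. Beside it stands a 15.6 kcal/mol barrier in electronic energy above the complex of the two partners at ωB97M-V/def2-TZVP//B3LYP-D3(BJ)/def2-SVP in the gas phase. Along the path the bonds change in one stage. The shape of the transition state is s-trans: the oxygen of the carbonyl group on C3 stands on the side of its bond to C3 away from the double bond C3-C4.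

Now the other side of the saddle point: how long are C9-C3 and S8-C4 there? 97% into the stretch of the path in which the bonds change, the electronic energy at B3LYP-D3(BJ)/def2-SVP in the gas phase stands at 21.1 kcal/mol below the complex of the two partners; C9-C3 is 1.53 Å long (bond order 0.95), S8-C4 is 2.10 Å long (0.84). At 97% of that stretch the path is not yet at its end: the energy there lies 7.9 kcal/mol above the minimum at the product end of the path. The calculation gives a reaction energy of -29.0 kcal/mol in electronic energy between the minima at the two ends of the path at B3LYP-D3(BJ)/def2-SVP in the gas phase. B3LYP-D3(BJ)/def2-SVP puts this step's reaction energy too high: on the same geometries ωB97M-V/def2-TZVP gives -38.9 kcal/mol.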